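`N#CC[C@@H:2]1[CH2:6][C@H:7]2[CH:9]=[CH:4][C@@H:3]1[CH:5]=[CH:8]2>>N#CC[CH:2]=[CH2:6].[cH:7]1[cH:9][cH:4][cH:3][cH:5][cH:8]1`

`FC(F)(F)O[C@H:2]1[CH2:6][C@H:7]2[CH:9]=[CH:4][C@@H:3]1[CH:5]=[CH:8]2>>FC(F)(F)O[CH:2]=[CH2:6].[cH:7]1[cH:9][cH:4][cH:3][cH:5][cH:8]1`

The two reactions drawn here belong to one class: read from left to right, each is a retro-Diels-Alder loss of an alkene from a bicyclooctadiene to an arene.

In the cyanomethyl member and the trifluoromethoxy member alike, the carbon skeleton and the set of bond changes are the same. Each reactant is a bicyclic diene in which the bridgehead carbons C3 and C7 are joined by three bridges of two carbons each: C2-C6, C9-C4 and C5-C8. The C9-C4 and C5-C8 bridges are drawn as double bonds, and C2-C6 as a single bond. In both reactions C7-C6 and C3-C2 break, no new bond joins atoms that were apart, and C2-C6 rises to a double bond. C6 is a methylene carbon in both members and carries no group. The one group that is changed stands on C2, directly on an atom of a breaking bond. In the cyanomethyl member C2 bears a methylene carbon that carries a cyano group; in the trifluoromethoxy member C2 bears an oxygen that carries a trifluoromethyl group. The atoms C7, C9, C4, C3, C5 and C8 end up in the benzene ring, the product common to both. The other product is the alkene built on C2-C6, which keeps the changed group on C2.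

The energies at both levels rest on the geometries optimised at B3LYP-D3(BJ)/def2-SVP; a gap is called only where it is larger than 1.0 kcal/mol; the kind of energy and the medium stay the same throughout: electronic energy, in the gas phase; a barrier means, for both members, the height above the reactant at its lowest located minimum.

The cyanomethyl member's barrier stands at 32.5 kcal/mol and the trifluoromethoxy member's at 36.6 kcal/mol at M06-2X/def2-TZVP: the two lie 4.1 kcal/mol apart, and the cyanomethyl member has the lower barrier.

For the cyanomethyl member the barrier at ωB97M-V/def2-TZVP is 35.6 kcal/mol, for the trifluoromethoxy member it is 39.9 kcal/mol; the gap is 4.3 kcal/mol, and the lower barrier is the cyanomethyl member's.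

From M06-2X/def2-TZVP to ωB97M-V/def2-TZVP the cyanomethyl member's barrier moves by +3.1 kcal/mol and the trifluoromethoxy member's by +3.3 kcal/mol; taken as the trifluoromethoxy member's barrier less the cyanomethyl member's, the gap is +4.1 kcal/mol at M06-2X/def2-TZVP and +4.3 kcal/mol at ωB97M-V/def2-TZVP, a move of 0.2 kcal/mol.

For the 130 pairs counted in this class, which 110 reactions make up, the median size of a barrier's move is 3.2 kcal/mol, that of a gap's move 0.1 kcal/mol; 0.3 kcal/mol or less is the move of eight gaps in ten; 61 of the pairs have a gap that is called at M06-2X/def2-TZVP: at ωB97M-V/def2-TZVP the order is kept in 58 of these, turned round in none and too close to call in 3; the class's count takes in this pair too.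

When a further pair of the class is taken up, the gap at M06-2X/def2-TZVP stands for the gap at ωB97M-V/def2-TZVP, give or take 0.3 kcal/mol in eight cases of ten; the barriers themselves move at least twice as far: 3.2 kcal/mol in the median against 0.1 kcal/mol; the 0.3 kcal/mol comes from the spread of the gaps' moves and says nothing of the error of either level.

Here the gap moves by 0.2 kcal/mol, which is within the allowance of 0.3 kcal/mol; the cyanomethyl member has the lower barrier at M06-2X/def2-TZVP and at ωB97M-V/def2-TZVP alike: the order holds.

How often such an estimate holds was counted on some computed cases of the class; for further cases it may hold less often.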